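When `CC(C)/[CH:9]=[S+:1]/[O-:5]` adds across the double bond of `C/[CH:7]=[CH:8]\c1ccoc1`, does O5 come to rest on C7, the carbon with the methyl group, or on C8, the carbon with the furan ring?

The sulfur compound offers a chain of three atoms, C9, S1 and O5, with a formal positive charge on S1, a formal negative charge on O5 and an isopropyl group on C9. The alkene offers C7 and C8, each with one hydrogen. In every path two bonds form, one from C9 and one from O5, and a five-membered ring closes that holds C9, S1, O5, C7 and C8. C9-S1 drops to a single bond, and C8-C7 drops to a single bond.

The fork lies in the pairing of the ends, and each pairing then goes by two names, endo and exo. With C9-C8 and O5-C7 as the new bonds, the endo methyl-bearing carbon at oxygen path gives `CC(C)[C@@H:9]1[S:1][O:5][C@H:7](C)[C@@H:8]1c1ccoc1` and the exo methyl-bearing carbon at oxygen path gives `CC(C)[C@@H:9]1[S:1][O:5][C@@H:7](C)[C@H:8]1c1ccoc1`. With C9-C7 and O5-C8 as the new bonds, the exo methyl-bearing carbon at carbon path gives `CC(C)[C@@H]1SO[C@@H](c2ccoc2)[C@H]1C` and the endo methyl-bearing carbon at carbon path gives `CC(C)[C@H]1SO[C@@H](c2ccoc2)[C@H]1C`. Written out with labels, the endo methyl-bearing carbon at oxygen path is `CC(C)/[CH:9]=[S+:1]/[O-:5].C/[CH:7]=[CH:8]\c1ccoc1>>CC(C)[C@@H:9]1[S:1][O:5][C@H:7](C)[C@@H:8]1c1ccoc1`.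

Bond orders are Wiberg bond orders in the IAO basis, at B3LYP-D3(BJ)/def2-SVP. Three questions stand open. How far have the new bonds come at each transition state, where the reacting atoms form a ring of five atoms? How high is each barrier? And what do the products add to that account?

Start with O5 at C7 and the endo shape. The optimised structure has 2.27 Å for C9-C8 and 2.07 Å for O5-C7 at the transition state of the endo methyl-bearing carbon at oxygen path. Of these, C9-C8 stands at 37% of its change in bond order, and O5-C7 stands at 38% of its change in bond order. The exo shape with that pairing has 2.25 Å for C9-C8 and 2.09 Å for O5-C7 at the transition state of the exo methyl-bearing carbon at oxygen path. Of these, C9-C8 stands at 37% of its change in bond order, and O5-C7 stands at 37% of its change in bond order.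

Now O5 at C8. With the endo shape, the optimised structure has 2.15 Å for C9-C7 and 2.35 Å for O5-C8 at the transition state of the endo methyl-bearing carbon at carbon path. Of these, C9-C7 stands at 44% of its change in bond order, and O5-C8 stands at 24% of its change in bond order. With the exo shape, it has 2.10 Å for C9-C7 and 2.32 Å for O5-C8 at the transition state of the exo methyl-bearing carbon at carbon path. Of these, C9-C7 stands at 47% of its change in bond order, and O5-C8 stands at 27% of its change in bond order.

Next, the heights of the four transition states. What follows is electronic energy at ωB97M-V/def2-TZVP on geometries from B3LYP-D3(BJ)/def2-SVP in the gas phase wherever nothing else is named, with each barrier counted from the separated molecules. For O5 at C7, the endo shape comes to a barrier on the endo methyl-bearing carbon at oxygen path of 17.9 kcal/mol in electronic energy above the separated molecules at ωB97M-V/def2-TZVP//B3LYP-D3(BJ)/def2-SVP in the gas phase. The exo shape with that pairing shows a barrier on the exo methyl-bearing carbon at oxygen path of 18.4 kcal/mol in electronic energy above the separated molecules at ωB97M-V/def2-TZVP//B3LYP-D3(BJ)/def2-SVP in the gas phase. For O5 at C8, the endo shape comes to a barrier on the endo methyl-bearing carbon at carbon path of 19.3 kcal/mol in electronic energy above the separated molecules at ωB97M-V/def2-TZVP//B3LYP-D3(BJ)/def2-SVP in the gas phase. The exo shape with that pairing shows a barrier on the exo methyl-bearing carbon at carbon path of 20.4 kcal/mol in electronic energy above the separated molecules at ωB97M-V/def2-TZVP//B3LYP-D3(BJ)/def2-SVP in the gas phase. Across the four paths the calculation finds a range of 2.5 kcal/mol between the lowest and the highest value of the barrier in electronic energy above the separated molecules at ωB97M-V/def2-TZVP//B3LYP-D3(BJ)/def2-SVP in the gas phase in the series.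

Can the two paths with O5 at C7 be told apart? The barrier in electronic energy above the separated molecules at ωB97M-V/def2-TZVP//B3LYP-D3(BJ)/def2-SVP in the gas phase of the endo methyl-bearing carbon at oxygen path and that of the exo methyl-bearing carbon at oxygen path lie 0.5 kcal/mol apart, which counts as about the same. The endo methyl-bearing carbon at oxygen path and the exo methyl-bearing carbon at oxygen path lie too close to name a winner.

What does the pairing do while the shape stays the same? Between the two exo paths, the barrier in electronic energy above the separated molecules at ωB97M-V/def2-TZVP//B3LYP-D3(BJ)/def2-SVP in the gas phase on the exo methyl-bearing carbon at carbon path, 20.4 kcal/mol, is higher than that on the exo methyl-bearing carbon at oxygen path, 18.4 kcal/mol. Between the two endo paths, the barrier in electronic energy above the separated molecules at ωB97M-V/def2-TZVP//B3LYP-D3(BJ)/def2-SVP in the gas phase on the endo methyl-bearing carbon at oxygen path, 17.9 kcal/mol, is lower than that on the endo methyl-bearing carbon at carbon path, 19.3 kcal/mol. And what does the shape do for O5 at C8? There, the barrier in electronic energy above the separated molecules at ωB97M-V/def2-TZVP//B3LYP-D3(BJ)/def2-SVP in the gas phase on the endo methyl-bearing carbon at carbon path, 19.3 kcal/mol, is lower than that on the exo methyl-bearing carbon at carbon path, 20.4 kcal/mol.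

Where do the four transition states stand on their paths? The transition state is early in all four paths. Are the two new bonds in balance there? With O5 at C7, at the transition state of the exo methyl-bearing carbon at oxygen path, C9-C8 and O5-C7 are about equally far along, and O5-C7 and C9-C8 are about equally far along at the transition state of the endo methyl-bearing carbon at oxygen path. With O5 at C8, C9-C7 is further along than O5-C8 at the transition state of the exo methyl-bearing carbon at carbon path, and C9-C7 is further along than O5-C8 at the transition state of the endo methyl-bearing carbon at carbon path.

Last come the four products. In rising order of the reaction energy in electronic energy between the separate, relaxed molecules of the two sides at ωB97M-V/def2-TZVP//B3LYP-D3(BJ)/def2-SVP in the gas phase: the endo methyl-bearing carbon at oxygen path, -37.8 kcal/mol; the exo methyl-bearing carbon at oxygen path, -36.7 kcal/mol; the endo methyl-bearing carbon at carbon path, -34.8 kcal/mol, and the exo methyl-bearing carbon at carbon path, -34.2 kcal/mol, about the same. Does the reaction energy go along with the barrier here? Among the four paths, in every pair that differs in both, the lower barrier in electronic energy above the separated molecules at ωB97M-V/def2-TZVP//B3LYP-D3(BJ)/def2-SVP in the gas phase goes with the lower reaction energy between the separate, relaxed molecules of the two sides; in one further pair the barrier differs though the reaction energy does not.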